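`O=C1CC[N+:8](=[CH2:3])[N-:9]1.C[CH:5]=[CH2:1]>>C[C@@H:5]1[N:9]2C(=O)CC[N:8]2[CH2:3][CH2:1]1`

`O=C1CC[N+:8](=[CH2:3])[N-:9]1.C1CC1[CH:5]=[CH2:1]>>O=C1CC[N:8]2[CH2:3][CH2:1][C@H:5](C3CC3)[N:9]12`

Read from left to right, both reactions drawn here are of one class: each is a 1,3-dipolar cycloaddition of an azomethine imine to an alkene.

The single change between the two reactions is the group on C5 of the alkene: a methyl group in the methyl member, a cyclopropyl group in the cyclopropyl member. The alkene is propene in the methyl member and vinylcyclopropane in the cyclopropyl member; C5 is its substituted carbon and C1 its terminal methylene carbon. The azomethine imine is the same in both reactions. It holds a five-membered ring of two adjacent nitrogen atoms, two methylene carbons and a carbonyl carbon. Its dipole runs from the exocyclic methylene carbon C3 through N8, with the formal positive charge, to N9, with the formal negative charge and a bond to the carbonyl carbon. In both reactions, C3-C1 and N9-C5 form, while C3-N8 and C1-C5 each drop to a single bond. The changed group therefore sits directly on a reacting atom, and the cyclopropane ring stays intact as drawn. Each product is a bicycle of two five-membered rings that share the bond between the two nitrogen atoms. The new ring runs through C3, C1, C5, N9 and N8, and the carbonyl group stays in the original ring.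

No lower barrier is named where the two lie within 1.0 kcal/mol; the zero of both barriers is the separated molecules; the numbers compared are electronic energies in the gas phase; each structure is the one optimised at B3LYP-D3(BJ)/def2-SVP, whatever the level of its energy.

At B3LYP-D3(BJ)/def2-SVP the barrier is 4.7 kcal/mol for the methyl member and 2.1 kcal/mol for the cyclopropyl member, a gap of 2.6 kcal/mol with the cyclopropyl member as the lower.

The barriers at ωB97M-V/def2-TZVP are 10.1 kcal/mol for the methyl member and 7.7 kcal/mol for the cyclopropyl member, a gap of 2.4 kcal/mol with the cyclopropyl member as the lower.

Between B3LYP-D3(BJ)/def2-SVP and ωB97M-V/def2-TZVP the two barriers move by +5.4 kcal/mol (the methyl member) and +5.6 kcal/mol (the cyclopropyl member); taken as the cyclopropyl member's barrier less the methyl member's, the gap is -2.6 kcal/mol at B3LYP-D3(BJ)/def2-SVP and -2.4 kcal/mol at ωB97M-V/def2-TZVP, a move of 0.2 kcal/mol.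

For the 105 pairs counted in this class, which 134 reactions make up, by size, the median move is 5.4 kcal/mol for a barrier and 0.4 kcal/mol for a gap, and eight gaps of ten move by 0.9 kcal/mol or less; where the gap is called at B3LYP-D3(BJ)/def2-SVP, in 79 pairs, the order holds at ωB97M-V/def2-TZVP in 70, turns in 1 and is too close to call in 8; this pair is one of those counted.

Should a further pair of this class come up, the gap at B3LYP-D3(BJ)/def2-SVP stands for the gap at ωB97M-V/def2-TZVP, give or take 0.9 kcal/mol in eight cases of ten; the barriers themselves move at least twice as far: 5.4 kcal/mol in the median against 0.4 kcal/mol; none of these numbers says how accurate either level is.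

Here the gap moves by 0.2 kcal/mol, which is within the allowance of 0.9 kcal/mol; and the order stands: the lower barrier is the cyclopropyl member's at B3LYP-D3(BJ)/def2-SVP and at ωB97M-V/def2-TZVP.

How often such an estimate holds was counted on some computed cases of the class; for further cases it may hold less often.

The members are compared by their endo transition states, and the exo ones are left out.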